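`C[C:7](C)=[S+:6][O-:4].CC[C:2]#[C:5]C(=O)OC`

The ring of atoms in which the bonds change has five members at the saddle point: C7, S6, O4, C5 and C2. The reaction as drawn is `C[C:7](C)=[S+:6][O-:4].CC[C:2]#[C:5]C(=O)OC>>CC[C:2]1=[C:5](C(=O)OC)[O:4][S:6][C:7]1(C)C`. The step drawn here, read from left to right, is a 1,3-dipolar cycloaddition of a sulfine (a thiocarbonyl oxide) to an alkyne.

Three of those atoms come from the sulfine `C[C:7](C)=[S+:6][O-:4]`, and two come from the alkyne `CC[C:2]#[C:5]C(=O)OC`. In the sulfine, C7 carries two methyl groups and no hydrogen, and a double bond joins it to S6. S6 has a formal positive charge and a single bond to O4, and O4 has a formal negative charge and no other bond. The chain of these three atoms has C7 and O4 as its ends. The alkyne has two different ends: C2 carries an ethyl group, C5 carries a methyl ester group through the carbonyl carbon of the ester, and a triple bond joins C2 to C5. Neither alkyne carbon has a hydrogen.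

The labels give the pairing: C7 meets C2, the end with the ethyl group, and O4 meets C5, the end with the ester. C7-C2 forms and O4-C5 forms, in the same step. C7-S6 drops to a single bond. C2-C5 drops to a double bond. S6-O4 is drawn as a single bond on both sides of the arrow, and I leave it at that. No atom leaves and no hydrogen moves.

The product `CC[C:2]1=[C:5](C(=O)OC)[O:4][S:6][C:7]1(C)C` has a new ring with a double bond between C2 and C5. C7 now bears its two methyl groups, S6 and C2, while O4 links S6 to C5, and neither S6 nor O4 has a formal charge. C2 keeps the ethyl group and C5 keeps the ester.

In this class two molecules meet at the saddle point; level, geometries and harmonic frequencies: B3LYP-D3(BJ)/def2-SVP; ideal gases, 298.15 K, 1 atm each; barriers count from the separated molecules. A Gibbs free energy of activation adds to the electronic barrier the changes in zero-point energy, thermal enthalpy and, times minus the temperature, entropy. In electronic energy 13.7 kcal/mol, in free energy 29.5 kcal/mol: this reaction's correction comes to +15.8 kcal/mol. By itself the entropy term is +15.4 kcal/mol: two molecules that moved freely are one unit at the saddle point, and that motion is now vibration. Over 615 counted reactions of the class: a median of +13.8 kcal/mol, +12.6 kcal/mol to +15.3 kcal/mol for four in five; here it lies over that range. For a further reaction of the class: its electronic barrier plus 13.8 kcal/mol, margin 1.5 kcal/mol: enough in at least four of five counted reactions. This reaction's own sum, 27.5 kcal/mol, misses the computed 29.5 kcal/mol by 2.0 kcal/mol: outside the margin. Oxidised sulfur needs a larger basis than def2-SVP. On the same geometries the more reliable ωB97M-V/def2-TZVP gives this step an electronic barrier of 23.7 kcal/mol.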